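Bonds to make in `CC[C:5]#[N+:1][CH2-:2].C[C:7]#[C:6]c1ccc(C#N)cc1>>CC[C:5]1=[N:1][CH2:2][C:6](c2ccc(C#N)cc2)=[C:7]1C`: C5-C7 and C2-C6, with none to break. As drawn, from left to right, this step is a 1,3-dipolar cycloaddition of a nitrile ylide to an alkyne.

Notes to self, partner by partner. The ylide is a chain of three heavy atoms, C5, N1 and C2. C5 carries an ethyl group and is triple-bonded to N1, which has the formal positive charge. C2 is a methylene carbon with the formal negative charge, singly bonded to N1. The alkyne has two unlike ends: C7 bears a methyl group, and C6 bears a phenyl ring with a cyano group in the para position. Neither alkyne carbon has a hydrogen.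

Keep the pairing straight, as drawn: the ethyl-bearing C5 joins the methyl-bearing C7, and the methylene C2 joins the aryl-bearing C6. The triple bond C7-C6 of the alkyne is a double bond in the product. The ylide's carbon-nitrogen triple bond becomes a carbon-nitrogen double bond. What is new in the product is a neutral five-membered ring, running C5, N1, C2, C6, C7 and back to C5, with two double bonds in it. C2 is now a ring methylene with its two hydrogens, between N1 and C6, and the formal charges of the ylide are gone.

On geometries from B3LYP-D3(BJ)/def2-SVP throughout: electronic energies in the gas phase, with barriers from the complex of the two partners. At M06-2X/def2-TZVP this step's barrier is 13.1 kcal/mol, at ωB97M-V/def2-TZVP 13.5 kcal/mol: a move by +0.4 kcal/mol. Of its class 61 steps are computed alike: for them that move has a median of -0.1 kcal/mol, and eight of ten lie between -0.5 kcal/mol and +0.3 kcal/mol: this step lies over the upper end of that span. The class's median move, -0.1 kcal/mol, is slight, and the allowance is what counts; for a next step of this class computed alike, add the class's median to its barrier at M06-2X/def2-TZVP and allow 0.4 kcal/mol either way for the barrier at ωB97M-V/def2-TZVP: no fewer than eight of ten counted steps lay within the allowance. This step's own barriers, 13.1 kcal/mol at M06-2X/def2-TZVP and 13.5 kcal/mol at ωB97M-V/def2-TZVP, differ by 0.4 kcal/mol; the median puts the sum at 13.0 kcal/mol, a distance of 0.5 kcal/mol: outside the allowance; here the barrier at M06-2X/def2-TZVP taken as it is lies nearer than the sum. This step is one of the 61 steps counted.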